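`CO[C:7]([CH:8]=[CH2:9])=[CH2:5].O=C1C=C(Br)C(=O)[CH:6]=[CH:3]1`

Six atoms make up the ring in which the bonds change: C5, C7, C8 and C9 of the diene `[CH2:9]=[CH:8][C:7](=[CH2:5])OC`, with C3 and C6 of the ring partner `O=C1[CH:3]=[CH:6]C(=O)C(Br)=C1`. Reading the drawn product `CO[C:7]1=[CH:8][CH2:9][C@H:3]2C(=O)C=C(Br)C(=O)[C@H:6]2[CH2:5]1`, C9-C3 and C5-C6 are the two new bonds. C7-C5, C9-C8 and C3-C6 each drop to a single bond, and C8-C7 rises to a double bond.

The pair differs in one group: the one on C7, methoxy in this diene and fluoro in `[CH2:9]=[CH:8][C:7](=[CH2:5])F`. C7 is an end of neither new bond. It is directly bonded to C5, an end of C5-C6, and it stands two bonds away from C9, an end of C9-C3. What has to be known before anything is claimed? How high is the barrier in each member? What happens to each new bond at the transition state? Where does the step end?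

Any comparison of energies needs its convention stated: barriers are counted from the separated molecules; unless something else is named they are given in electronic energy, in the gas phase, at ωB97M-V/def2-TZVP//B3LYP-D3(BJ)/def2-SVP. As computed, from the methoxy member to the fluoro member the barrier in electronic energy above the separated molecules at ωB97M-V/def2-TZVP//B3LYP-D3(BJ)/def2-SVP in the gas phase goes up by 2.2 kcal/mol, from 12.3 kcal/mol to 14.5 kcal/mol.

That is a number for the top of the path, and a sceptic wants the structure there as well. In each member the reacting atoms form a ring of six atoms at the transition state, and the shape is endo. To speak of progress along a bond, one more convention is needed: the bond orders are of Wiberg's kind, in the IAO basis and the charges are IAO charges, at B3LYP-D3(BJ)/def2-SVP. Where on the path does the saddle point stand? In the calculation, the transition state is early in both members.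

The group stands next to C5. The bond to ask about now is C5-C6. Does its length stay put when methoxy gives way to fluoro? C5-C6 at the transition state of the fluoro member, 2.24 Å, is longer than that bond at the transition state of the methoxy member, 2.17 Å.

One length across two members leaves open how the two new bonds stand inside each member. For the methoxy member, C9-C3 at the transition state of the methoxy member, 2.24 Å, is longer than C5-C6, 2.17 Å. Length is one yardstick and progress along the bond another: C5-C6 and C9-C3 are about equally far along at the transition state of the methoxy member. And the fluoro member? C9-C3 at the transition state of the fluoro member, 2.23 Å, and C5-C6, 2.24 Å, are about the same. By the yardstick of progress, at the transition state of the fluoro member, C5-C6 and C9-C3 are about equally far along.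

What remains to check is C9-C3 across the pair, and the charges on the atoms of the new bonds. The two members are about the same in the C9-C3 distance, the charge on C9, the charge on C5, the charge on C3 and the charge on C6, all at the transition state.

Where does the step end? Each product holds the new six-membered ring, with C8-C7 as its double bond. The calculation sets the products against the reactants: the reaction energy in electronic energy between the separate, relaxed molecules of the two sides at ωB97M-V/def2-TZVP//B3LYP-D3(BJ)/def2-SVP in the gas phase for the methoxy member, -45.6 kcal/mol, and that for the fluoro member, -44.9 kcal/mol, are about the same.

One doubt stays: how much hangs on the method used for the energy? The geometry calculation has its own barriers: the barrier in electronic energy above the separated molecules at B3LYP-D3(BJ)/def2-SVP in the gas phase for the methoxy member, 4.5 kcal/mol, is lower than that for the fluoro member, 7.8 kcal/mol.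

Does the C5-C6 distance at the transition state go along with the barrier here?

In this pair the lower barrier in electronic energy above the separated molecules at ωB97M-V/def2-TZVP//B3LYP-D3(BJ)/def2-SVP in the gas phase goes with the shorter C5-C6 distance at the transition state.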